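Start with the drawing, and read it from left to right: `c1coc(/[CH:5]=[CH:4]/[CH:2]=[CH2:8])c1.CC(=O)/[CH:6]=[CH:3]/Cl>>CC(=O)[C@H:6]1[C@H:5](c2ccco2)[CH:4]=[CH:2][CH2:8][C@@H:3]1Cl`. Look at the reacting carbons one at a time. In the chain on the left, C5 carries the furan ring, C4 and C2 are the two inner carbons with one hydrogen each, and C8 is a methylene end with no substituent. In the partner, C6 carries the acetyl group and C3 carries the chlorine.

As drawn, from left to right, this step is a Diels-Alder reaction. What changes? Two bonds form, C8-C3 and C5-C6. C4-C5, C8-C2 and C3-C6 each drop to a single bond, and C2-C4 rises to a double bond. The product carries a ring of six carbons, with the furan ring on C5, the acetyl group on C6 and the chlorine on C3. The transition state in this calculation is exo, with the acetyl group as the reference group, and s-cis.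

Now for the questions you have to ask. How high is the barrier? From which starting point is it counted? What becomes of the number on the same geometries with other methods?

Here is our convention: unless something else is named, an energy here is an electronic energy at ωB97M-V/def2-TZVP on geometries from B3LYP-D3(BJ)/def2-SVP in the gas phase and a barrier is counted from the separated molecules. The calculation gives a barrier of 16.5 kcal/mol in electronic energy above the separated molecules at ωB97M-V/def2-TZVP//B3LYP-D3(BJ)/def2-SVP in the gas phase. And what about the complex that the two partners form? That starting point carries a barrier of 21.6 kcal/mol in electronic energy above the complex of the two partners at ωB97M-V/def2-TZVP//B3LYP-D3(BJ)/def2-SVP in the gas phase. How far apart do the two zeros lie on the geometry's own method? Counted from the complex of the two partners the barrier in electronic energy at B3LYP-D3(BJ)/def2-SVP in the gas phase is 6.8 kcal/mol higher than counted from the separated molecules. Keep basis-set superposition in mind: with a double-zeta basis, partners that sit close use each other's basis functions, so the complex and the saddle point both come out a few kcal/mol too low relative to the separated molecules.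

Now hold the geometries and change the method. What does each one give? The barrier in electronic energy above the separated molecules in the gas phase, always with the saddle point and the minima on both sides as optimised at B3LYP-D3(BJ)/def2-SVP, comes to 9.0 kcal/mol at B3LYP-D3(BJ)/def2-SVP, 12.1 kcal/mol at M06-2X/6-31G(d), 7.4 kcal/mol at PBE0-D3(BJ)/def2-SVP and 16.5 kcal/mol at ωB97M-V/def2-TZVP. How large is each shift? With B3LYP-D3(BJ)/def2-SVP as the reference, M06-2X/6-31G(d)//B3LYP-D3(BJ)/def2-SVP gives a barrier, counted from the separated molecules, that is 3.1 kcal/mol higher, in electronic energy in the gas phase. Then take the remaining method. With B3LYP-D3(BJ)/def2-SVP as the reference, PBE0-D3(BJ)/def2-SVP//B3LYP-D3(BJ)/def2-SVP gives a barrier, counted from the separated molecules, that is 1.6 kcal/mol lower, in electronic energy in the gas phase.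

Where does the step lead? The path shows a reaction energy that comes to -33.4 kcal/mol in electronic energy between the minima at the two ends of the path at B3LYP-D3(BJ)/def2-SVP in the gas phase. The path also shows a reaction energy that comes to -39.8 kcal/mol in electronic energy between the minima at the two ends of the path at ωB97M-V/def2-TZVP//B3LYP-D3(BJ)/def2-SVP in the gas phase.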